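Take the step as drawn, `C=C(CO)[CH2:6][CH2:7][NH2:1]>>[NH2+:1]=[CH-:7].C=C(CO)[CH3:6]`, and look first at what sits on the reacting atoms. You can see that C7 carries the amino group and the hydrogen H7. Its neighbour C6 is a methylene carbon joined to an alkene carbon, and that alkene carbon also bears the hydroxymethyl group. Which bonds have to change? C6-C7 breaks, C7-H7 breaks and C6-H7 forms, so H7 moves across from C7 to C6. C7-N1 rises to a double bond in the drawn product. The two fragments are `[CH-]=[NH2+]` and `C=C(C)CO`.

What can you reason out from the structures alone? The forecaster pictured C7 leaving as a carbene. The forecaster reasoned that the amino group would be the only stabilising feature. It judged that the alkene and the hydroxyl group would do nothing special. It reasoned that the step would pay for breaking C6-C7 and C7-H7 with only C6-H7 and a partial double bond at C7-N1 in return. It guessed a figure for the barrier from that cost. The forecaster reasoned that the fragment on C7 would be nearly formed before H7 completed its migration. It concluded that C6-C7 would be further along than C7-H7 at the transition state. It guessed a length for each of these two bonds there.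

Now go to the transition state, where C6, C7 and H7 form a three-membered ring and C7-N1 lies outside it. The optimised structure has lengths of 1.25 Å for C6-H7 and 1.31 Å for C7-H7 and 1.99 Å for C6-C7 at the transition state. For the hydrogen's old bond, the forecast of 1.33 Å for C7-H7 was 0.02 Å too long, which counts as a hit. The forecast of 2.15 Å for C6-C7 was 0.16 Å too long.

How far has each bond come? By bond order is meant the Wiberg bond order in the IAO basis, by charge the IAO charge, at B3LYP-D3(BJ)/def2-SVP. The bond order of C7-H7 at the transition state, 0.45, and that of C6-C7, 0.43, are about the same. In terms of progress, C6-C7 has made 57% of its change in bond order at the transition state, and C7-H7 has made 53% of its change in bond order. The blind forecast that C6-C7 would be further along than C7-H7 at the transition state does not hold: C6-C7 and C7-H7 are about equally far along at the transition state. What about the new bond to H7? C6-H7 has made 50% of its change in bond order at the transition state, and at the transition state, C7-H7 and C6-H7 are about equally far along. On average the three forming and breaking bonds stand at 53% of their change in bond order at the transition state, and the transition state is central. The path has a single stage, and along the path C6-C7 and C6-H7 change together.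

What happens to the charge on C7? The calculation has -0.13 e on C7 at the reactant end of the path and -0.38 e on C7 at the transition state.

How high does all this lie? Unless something else is named, an energy here is an electronic energy at ωB97M-V/def2-TZVP on geometries from B3LYP-D3(BJ)/def2-SVP in the gas phase, and a barrier is counted from the minimum at the reactant end of the path. The calculation puts the step at a 99.8 kcal/mol barrier in electronic energy above the minimum at the reactant end of the path at ωB97M-V/def2-TZVP//B3LYP-D3(BJ)/def2-SVP in the gas phase. The blind forecast of 80.0 kcal/mol for the barrier in electronic energy above the minimum at the reactant end of the path at ωB97M-V/def2-TZVP//B3LYP-D3(BJ)/def2-SVP in the gas phase was 19.8 kcal/mol too low. And where does the step end? It ends with a 51.6 kcal/mol reaction energy in electronic energy between the minima at the two ends of the path at ωB97M-V/def2-TZVP//B3LYP-D3(BJ)/def2-SVP in the gas phase.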